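I read the drawing before anything else. Here is the step as drawn: `C/[CH:3]=[CH:7]/[CH2:2][O:10][c:6]1cc[c:4](C(=O)C(F)(F)F)[cH:9][cH:8]1>>C[C@@H:3]([CH:7]=[CH2:2])[C@@H:8]1[C:6](=[O:10])C=C[C:4](C(=O)C(F)(F)F)=[CH:9]1`. I begin at C3. It carries a methyl group and a double bond to C7. C7 is joined to C2, a methylene end. C2 is bonded to O10. O10 sits on C6, a ring carbon. Next to C6 stands C8, a ring carbon with a hydrogen. C8 is bonded to C9, and C9 is bonded to C4. C4 bears the trifluoroacetyl group and stands opposite C6. The aryl ring has six carbons.

Now the bonds that change. C8-C3 forms. O10-C2 breaks. C6-O10 rises to a double bond. C2-C7 rises to a double bond. C7-C3 drops to a single bond. On the right, C6 is a carbonyl carbon and C8 is a saturated carbon bearing the new side chain.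

The step drawn here, read from left to right, is a Claisen-type [3,3]-sigmatropic rearrangement of an allyl vinyl or allyl aryl ether, sulfide or amine.

The forecaster reasoned that the ring would have to spend its stabilization at the transition state. The forecaster judged that the trifluoroacetyl group would draw electron density from the ring and make this cost slightly higher. The barrier should then stand somewhat above that of a plain aliphatic shift. The forecaster reasoned that O10-C2 would stretch ahead of the forming C8-C3, because the departing allyl fragment would be stabilized and C8 would be a poor nucleophile in the intact ring. The transition state should lie roughly in the middle of the path in overall progress. The forecaster concluded that one transition state and no intermediate would separate the ether from the dienone, in a single continuous stage.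

Now I follow the path from the reactant end. Here the level is B3LYP-D3(BJ)/def2-SVP in the gas phase, energies are told in electronic energy and a barrier is measured from the minimum at the reactant end of the path, save where something else is named. The bond orders are of Wiberg's kind, in the IAO basis. I fix my eye on O10-C2 and C8-C3. 24% of the way along the stretch of the path in which the bonds change, the electronic energy at B3LYP-D3(BJ)/def2-SVP in the gas phase lies 24.9 kcal/mol above the minimum at the reactant end of the path; C8-C3 measures 2.57 Å (bond order 0.08), O10-C2 measures 1.84 Å (0.60).

Where does the transition state lie? The transition state lies at 58% of the stretch of the path in which the bonds change. The blind forecast that the transition state would be central holds: at the transition state the two forming and breaking bonds stand, on average, at 58% of their change in bond order; under 40% counts as early and over 60% as late, so it is central; the per cent of the stretch measures something else, the place on the way.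

How high is it? For the saddle point I take a barrier of 39.8 kcal/mol in electronic energy above the minimum at the reactant end of the path at ωB97M-V/def2-TZVP//B3LYP-D3(BJ)/def2-SVP in the gas phase. Beside it I put a barrier of 33.3 kcal/mol in electronic energy above the minimum at the reactant end of the path at B3LYP-D3(BJ)/def2-SVP in the gas phase. The blind forecast of 32.0 kcal/mol for the barrier in electronic energy above the minimum at the reactant end of the path at B3LYP-D3(BJ)/def2-SVP in the gas phase came out 1.3 kcal/mol too low, which counts as a hit.

Do C8-C3 and O10-C2 change together or one after the other? The blind forecast that O10-C2 would change before C8-C3 along the path holds: along the path O10-C2 changes before C8-C3. In numbers, O10-C2 has made half of its change by 34% of the stretch of the path in which the bonds change, and C8-C3 has made half of its change by 67% of that stretch.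

How many stages does the path take? The blind forecast that the path would run in one stage holds: along the path the bonds change in one stage.

I return to the same two bonds, C8-C3 and O10-C2. 74% of the way along the stretch of the path in which the bonds change, the electronic energy at B3LYP-D3(BJ)/def2-SVP in the gas phase lies 31.6 kcal/mol above the minimum at the reactant end of the path; C8-C3 measures 2.04 Å (bond order 0.54), O10-C2 measures 2.43 Å (0.10). The point at 74% of that stretch is not the path's end: its energy stands 14.1 kcal/mol above the minimum at the product end of the path. The step has a 17.5 kcal/mol reaction energy in electronic energy between the minima at the two ends of the path at B3LYP-D3(BJ)/def2-SVP in the gas phase.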